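`C1COC(/[CH:2]=[CH:9]\[CH2:6][O:4][CH:7]=[CH2:3])O1`

Look at the ring of six atoms in which everything happens: C2, C9, C6, O4, C7 and C3. In the reactant `C1COC(/[CH:2]=[CH:9]\[CH2:6][O:4][CH:7]=[CH2:3])O1` these atoms stand in an open chain, a vinyl ether joined through O4 to an allyl unit, and C2 also carries a five-membered ring holding two oxygen atoms, which takes no part. What has to change to reach `C1COC([C@H:2]([CH2:3][CH:7]=[O:4])[CH:9]=[CH2:6])O1`? C3-C2 forms. O4-C6 breaks. Around them, C7-O4 rises to a double bond and C6-C9 rises to a double bond, while C3-C7 drops to a single bond and C9-C2 drops to a single bond. At the transition state the reacting atoms form a ring of six atoms in a chair shape.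

Now you ask: how high is the barrier? And what do you mean by the barrier when you ask that? You need a convention, and here it is: energies are given in electronic energy at ωB97M-V/def2-TZVP//B3LYP-D3(BJ)/def2-SVP in the gas phase, unless something else is named, and a barrier is counted from the reactant at its lowest located minimum. For this saddle point the calculation finds a barrier of 32.9 kcal/mol in electronic energy above the reactant at its lowest located minimum at ωB97M-V/def2-TZVP//B3LYP-D3(BJ)/def2-SVP in the gas phase.

That is the bare electronic energy. What comes of it when the vibrations are let in? With the zero-point energy included you get a barrier of 31.6 kcal/mol in electronic energy with zero-point energy above the reactant at its lowest located minimum at ωB97M-V/def2-TZVP//B3LYP-D3(BJ)/def2-SVP in the gas phase. The thermal terms come next, and going from electronic energy to enthalpy at B3LYP-D3(BJ)/def2-SVP in the gas phase lowers the barrier, counted from the reactant at its lowest located minimum, by 1.7 kcal/mol.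

Then the free energy. The free energy of activation is the difference in free energy between the saddle point and the reactant, with the thermal and entropic terms of both included at a chosen temperature and standard state. In the harmonic treatment, going from electronic energy to free energy (harmonic, 1 atm) at B3LYP-D3(BJ)/def2-SVP in the gas phase moves the barrier, counted from the reactant at its lowest located minimum, by 0.0 kcal/mol, which counts as about the same. What if the low modes are handled after Grimme? Then the computed value is a barrier of 32.4 kcal/mol in free energy (low modes after Grimme, 1 atm) above the reactant at its lowest located minimum at ωB97M-V/def2-TZVP//B3LYP-D3(BJ)/def2-SVP in the gas phase.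

Now leave the kind of energy alone and vary the level on the same geometries. What does each one say? Side by side, keeping the structures of the saddle point and of the minima on both sides as B3LYP-D3(BJ)/def2-SVP gave them, the barrier in electronic energy above the reactant at its lowest located minimum in the gas phase is 28.5 kcal/mol at B3LYP-D3(BJ)/def2-SVP, 29.5 kcal/mol at PBE0-D3(BJ)/def2-TZVP, 35.1 kcal/mol at ωB97X-D/def2-SVP and 32.9 kcal/mol at ωB97M-V/def2-TZVP. Against the level of the geometry itself, set against B3LYP-D3(BJ)/def2-SVP, PBE0-D3(BJ)/def2-TZVP//B3LYP-D3(BJ)/def2-SVP raises the barrier, counted from the reactant at its lowest located minimum, by 1.1 kcal/mol, both in electronic energy in the gas phase. For the other one, set against B3LYP-D3(BJ)/def2-SVP, ωB97X-D/def2-SVP//B3LYP-D3(BJ)/def2-SVP raises the barrier, counted from the reactant at its lowest located minimum, by 6.7 kcal/mol, both in electronic energy in the gas phase.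

One item of the free energy is still open, the standard state. Which number do you quote at the other standard state? There the step has a barrier of 32.9 kcal/mol in free energy (harmonic, 1 M) above the reactant at its lowest located minimum at ωB97M-V/def2-TZVP//B3LYP-D3(BJ)/def2-SVP in the gas phase.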